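Student: How does the nitrite `C=CC(N)ON=O` fall apart into `NC=O` and `C=CN=O`, and where on the way does the energy peak?

Let us start with what the drawing shows. With labels the reactant is `C=[CH:5][CH:8](N)[O:6][N:1]=O`. C8 is the hub of the molecule: it carries an amino group, the oxygen O6 and the vinyl carbon C5. O6 in turn is bonded to N1, the nitrogen of the nitroso group, and C5 is one end of a carbon-carbon double bond. To reach the products, C5-N1 forms, C8-C5 breaks and O6-N1 breaks. The drawn carbon-oxygen single bond of the reactant is a double bond in the amide product. The four reacting atoms, C5, C8, O6 and N1, make a ring of four atoms at the transition state.

What would one expect from these structures alone? A forecaster who saw no number reasoned that the nitrogen-oxygen bond of the nitrite is the weakest link, so it expected that bond to stretch at the outset. It thought that the lone pair of the amino group should push electron density toward C8, and that this should make C8 willing to let go of C5. The carbon-carbon bond was thought to be strong, so it should yield only once the nitroso group had come loose from oxygen. The forecaster pictured a single saddle point with the events spread over two stages. For the height, it argued that a four-membered arrangement and a stretched nitrogen-oxygen bond should be costly, while the amino push should keep the cost below that of a clean bond dissociation. The forecaster judged that the saddle point would have a middling geometry and would be central.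

Now we walk along the path. Two conventions come in here: barriers are counted from the minimum at the reactant end of the path; unless something else is named they are given in electronic energy, in the gas phase, at B3LYP-D3(BJ)/def2-SVP, and the bond orders are of Wiberg's kind, in the IAO basis.

Look at the opening of the stretch, and there at the distance between N1 and C5 and at the two bonds that will be given up. 1% into the stretch of the path in which the bonds change, the electronic energy at B3LYP-D3(BJ)/def2-SVP in the gas phase stands at 13.1 kcal/mol above the minimum at the reactant end of the path; C5-N1 is 2.73 Å long (bond order 0.01), C8-C5 is 1.51 Å long (1.00), O6-N1 is 1.46 Å long (0.94).

The next place to look is the top of the path, with the same three contacts in view. 60% into that stretch the energy stands at 40.0 kcal/mol; C5-N1 is 1.95 Å long (bond order 0.43), C8-C5 is 1.87 Å long (0.53), O6-N1 is 1.87 Å long (0.45).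

That top is the saddle point, which the calculation places on a barrier in electronic energy above the minimum at the reactant end of the path at B3LYP-D3(BJ)/def2-SVP in the gas phase that comes to 40.0 kcal/mol. A single-point energy on the same geometry yields a barrier in electronic energy above the minimum at the reactant end of the path at ωB97M-V/def2-TZVP//B3LYP-D3(BJ)/def2-SVP in the gas phase that comes to 48.3 kcal/mol.

On the height, then: the blind forecast of 34.0 kcal/mol for the barrier in electronic energy above the minimum at the reactant end of the path at B3LYP-D3(BJ)/def2-SVP in the gas phase lies 6.0 kcal/mol under the calculated value.

Where does this saddle point sit among the bond changes? The blind forecast that the transition state would be central holds: judged by how far the bond changes have come, the transition state is central.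

As for the overall form of the path, the forecast that the path would run in two stages holds: the path runs in two stages through a single transition state, with no minimum between them.

That leaves the sequence of the two breaking bonds. The forecast that O6-N1 would change before C8-C5 along the path has the numbers leaning for it: they put O6-N1 slightly ahead at the saddle point, though not by enough on every measure for a firm call.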